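Two reactions to keep side by side: the ethyl member, `CC[C:8]#[N+:7][O-:2].C[C:4]#[C:9]Br>>CC[c:8]1[n:7][o:2][c:4](C)[c:9]1Br`, and the 3-chlorophenyl member, `Clc1cccc([C:8]#[N+:7][O-:2])c1.C[C:4]#[C:9]Br>>C[c:4]1[o:2][n:7][c:8](-c2cccc(Cl)c2)[c:9]1Br`.

Taken from left to right as drawn, each of the two reactions is a 1,3-dipolar cycloaddition of a nitrile oxide to an alkyne.

The single change between the two: the group on C8 is an ethyl group in the ethyl member and a 3-chlorophenyl group in the 3-chlorophenyl member. Left-hand side, both members: two separate molecules. One is the nitrile oxide, a chain C8-N7-O2 with a triple bond between C8 and N7, a positive formal charge on N7 and a negative one on O2. The other is the same alkyne in both, with a triple bond between C4 and C9, a methyl group on C4 and a bromine on C9. Right-hand side, both members: one molecule with a five-membered ring, running O2, N7, C8, C9, C4 and closing back to O2. New on the right are C8-C9 and O2-C4. Gone are the two triple bonds, C8-N7 and C9-C4, whose atoms are now neighbours in the ring, and the two formal charges. The changed group sits directly on C8, an atom whose bonds change, on both sides: on the left at the carbon end of the nitrile oxide, on the right at the ring carbon between N7 and C9.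

The structures of reactants and products were optimised once, in the gas phase, and both media use them; reaction energies are ranked with their signs, the more negative being the lower, and not ranked at 1.0 kcal/mol or less apart; only the medium changes; the reaction energies stay electronic and at B3LYP-D3(BJ)/def2-SVP; for both members the reaction energy is taken between the separate, relaxed molecules of the two sides, right-hand side less left-hand side.

For the reaction energy in the gas phase the calculation returns -85.2 kcal/mol for the ethyl member and -83.5 kcal/mol for the 3-chlorophenyl member: a difference of 1.7 kcal/mol, and the ethyl member lies lower.

The ethyl member has a reaction energy of -83.8 kcal/mol in a conductor-like polarizable continuum model of toluene, the 3-chlorophenyl member one of -82.6 kcal/mol; the ethyl member's reaction energy is the lower of the two, by 1.2 kcal/mol.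

The difference, the 3-chlorophenyl member's reaction energy less the ethyl member's, is what a formal exchange would cost or give: the 3-chlorophenyl member's reaction forwards together with the ethyl member's backwards.

On going from the gas phase to the conductor-like model of toluene the reaction energy of the ethyl member shifts by +1.4 kcal/mol, the one of the 3-chlorophenyl member by +0.9 kcal/mol: the difference goes from +1.7 kcal/mol to +1.2 kcal/mol, a change of 0.5 kcal/mol.

The count for this class covers 245 pairs built from 172 reactions: the median shift of a reaction energy is 1.2 kcal/mol in size, the median change of a difference 0.2 kcal/mol; eight in ten differences change by 0.4 kcal/mol or less; of 156 pairs with a lower member in the gas phase, that member is still the lower in the conductor-like model of toluene in 147, the other one in none, and the call is too close in 9; the pairs counted for the class include this pair.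

For a pair of the class that was not counted, the difference in the gas phase serves as the estimate in the conductor-like model of toluene, to within 0.4 kcal/mol eight times out of ten; the lower member stays the lower in 147 of 156 pairs that can be ranked; one reaction energy alone shifts by 1.2 kcal/mol in the median, at least double the 0.2 kcal/mol of a difference; the counts compare one setting with the other and give no verdict on the continuum model.

For this pair the rule is off by 0.5 kcal/mol, a miss outside the 0.4 kcal/mol that covers eight pairs in ten; and the ethyl member keeps the lower reaction energy from the gas phase to the conductor-like model of toluene.

How often such an estimate holds was counted on some computed cases of the class; for further cases it may hold less often.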